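`C/[N:6]=[C:1](\C)[CH-:3][N+:2]#[C:4]c1cccc(C(F)(F)F)c1`

The one position that varies here is the group on C4, and eight groups are tried there: 3-(trifluoromethyl)phenyl, 3-methoxyphenyl, phenyl, 3-nitrophenyl, 3-chlorophenyl, 4-bromophenyl, tert-butyl and trifluoromethyl. What stays the same around that group, and what does the reaction do to the atoms beside it? The 3-(trifluoromethyl)phenyl member can stand as the model: `C/[N:6]=[C:1](\C)[CH-:3][N+:2]#[C:4]c1cccc(C(F)(F)F)c1>>C[n:6]1[c:1](C)[cH:3][n:2][c:4]1-c1cccc(C(F)(F)F)c1`.

What does the starting material look like? Every member begins as an open chain that runs N6, C1, C3, N2, C4. N6 bears a methyl group and is double-bonded to C1, and C1 bears a second methyl group. C3 carries one hydrogen and the negative formal charge. N2 carries the positive formal charge and a triple bond to C4. The varied group hangs on C4, at the opposite end of the chain from N6.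

Which bonds have to change? C4-N6 forms, and that is the one new bond, joining the two ends of the chain; no bond breaks. C1-N6 drops to a single bond in the drawn ring, and C3-C1 rises to a double bond. The triple bond between C4 and N2 becomes a ring bond. The product is drawn as a five-membered ring of three carbons and two nitrogens, with methyl groups on two neighbouring ring atoms. The varied group keeps its place on the carbon between the two nitrogens, as in `Cc1cnc(C(C)(C)C)n1C`.

How do the eight differ as drawn? The atom bound to C4 is a carbon in all of them, so the reacting chain itself is identical throughout and the difference starts at that carbon. Six members attach a benzene ring there. In the phenyl member the ring is bare, `C/[N:6]=[C:1](\C)[CH-:3][N+:2]#[C:4]c1ccccc1`. In four members it bears a substituent at the meta position: trifluoromethyl, methoxy, nitro or chloro. In the 4-bromophenyl member the substituent stands at the para position, `C/[N:6]=[C:1](\C)[CH-:3][N+:2]#[C:4]c1ccc(Br)cc1`. These ring substituents all sit on the ring, away from C4. The two remaining members attach a carbon with four single bonds: the tert-butyl member, `C/[N:6]=[C:1](\C)[CH-:3][N+:2]#[C:4]C(C)(C)C`, has three methyl groups on it, and the trifluoromethyl member, `C/[N:6]=[C:1](\C)[CH-:3][N+:2]#[C:4]C(F)(F)F`, has three fluorines. The trifluoromethyl group thus appears twice in the series, once directly on C4 and once on a benzene ring.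

How high is the climb from the open chain to the saddle point of ring closure, and how much does the group on C4 move it? For the energies that answer this, the level is ωB97M-V/def2-TZVP//B3LYP-D3(BJ)/def2-SVP in the gas phase and the energies are given in electronic energy, unless something else is named; a barrier is counted from the minimum at the reactant end of the path. Take two of the meta-substituted rings to begin with: in the calculation, the barrier in electronic energy above the minimum at the reactant end of the path at ωB97M-V/def2-TZVP//B3LYP-D3(BJ)/def2-SVP in the gas phase for the 3-(trifluoromethyl)phenyl member, 2.2 kcal/mol, and that for the 3-methoxyphenyl member, 1.8 kcal/mol, are about the same. The bare ring can be set beside the nitro-bearing one, and as computed, the barrier in electronic energy above the minimum at the reactant end of the path at ωB97M-V/def2-TZVP//B3LYP-D3(BJ)/def2-SVP in the gas phase for the phenyl member, 2.0 kcal/mol, and that for the 3-nitrophenyl member, 2.6 kcal/mol, are about the same. The chloro-bearing ring meets the bromo-bearing ring in the next pair, where the barrier in electronic energy above the minimum at the reactant end of the path at ωB97M-V/def2-TZVP//B3LYP-D3(BJ)/def2-SVP in the gas phase for the 3-chlorophenyl member, 2.3 kcal/mol, and that for the 4-bromophenyl member, 2.3 kcal/mol, are about the same. The last pair holds the tert-butyl and trifluoromethyl members, and here the barrier in electronic energy above the minimum at the reactant end of the path at ωB97M-V/def2-TZVP//B3LYP-D3(BJ)/def2-SVP in the gas phase for the tert-butyl member, 0.5 kcal/mol, and that for the trifluoromethyl member, 1.1 kcal/mol, are about the same. Over all eight, the calculation finds a range of 2.1 kcal/mol between the lowest and the highest value of the barrier in electronic energy above the minimum at the reactant end of the path at ωB97M-V/def2-TZVP//B3LYP-D3(BJ)/def2-SVP in the gas phase in the series.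

How far along the path does the saddle point stand? The questions from here on concern atoms and their charges, and by bond order is meant the Wiberg bond order in the IAO basis, by charge the IAO charge, at B3LYP-D3(BJ)/def2-SVP. As for the place on the path, the transition state is early in all eight members.

What happens at the two atoms of the new bond, then? Start with C4, the atom that holds the varied group. In rising order of the charge on C4 at the transition state: the trifluoromethyl member, -0.04 e; the tert-butyl member, 0.07 e; the 3-(trifluoromethyl)phenyl member, 0.17 e, and the 3-nitrophenyl member, 0.17 e, and the 3-chlorophenyl member, 0.18 e, and the 4-bromophenyl member, 0.18 e, and the phenyl member, 0.18 e, and the 3-methoxyphenyl member, 0.19 e, about the same. Does the charge on C4 at the saddle point go along with the barrier?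

Among the eight members, in every pair that differs in both, the lower barrier in electronic energy above the minimum at the reactant end of the path at ωB97M-V/def2-TZVP//B3LYP-D3(BJ)/def2-SVP in the gas phase goes with the more negative charge on C4 at the transition state.

Now the other atom of the new bond, N6. Among the members with a benzene ring, the calculation puts -0.37 e on N6 at the transition state of the 4-bromophenyl member, -0.37 e on N6 at the transition state of the 3-methoxyphenyl member and -0.37 e on N6 at the transition state of the phenyl member. Beside these stand -0.36 e on N6 at the transition state of the 3-(trifluoromethyl)phenyl member, -0.36 e on N6 at the transition state of the 3-chlorophenyl member and -0.36 e on N6 at the transition state of the 3-nitrophenyl member. The remaining pair carries -0.34 e on N6 at the transition state of the tert-butyl member and -0.29 e on N6 at the transition state of the trifluoromethyl member. Does the charge on N6 at the saddle point go along with the barrier as well?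

Among the eight members, in every pair that differs in both, the lower barrier in electronic energy above the minimum at the reactant end of the path at ωB97M-V/def2-TZVP//B3LYP-D3(BJ)/def2-SVP in the gas phase goes with the less negative charge on N6 at the transition state; in three further pairs the barrier differs though that charge does not.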